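Trace the reaction `C[N:8]=[N+:4]=[N-:3].CN(C)C(=O)[C:1]#[N:5]>>CN(C)C(=O)[c:1]1[n:8](C)[n:4][n:3][n:5]1` from left to right, and state where its transition state lies and how high its barrier stands.

Two bonds have to be made, N8-C1 and N3-N5, and no bond is drawn as broken outright. On the left, `C[N:8]=[N+:4]=[N-:3]` is a chain of three nitrogens: N8 bears the methyl group and is double-bonded to N4, N4 is drawn with a formal plus, and the terminal N3 with a formal minus. The other reactant, `CN(C)C(=O)[C:1]#[N:5]`, carries the cyano group, in which C1 is triple-bonded to N5, and C1 is also joined to the carbonyl carbon of the dimethylamide group. Of the two cyano atoms, C1 takes on a bond to N8 and N5 takes on a bond to N3. N4 stands between N8 and N3 and forms neither new bond. The sequence around the new ring is C1, N8, N4, N3, N5 and back to C1. The product `CN(C)C(=O)[c:1]1[n:5][n:3][n:4][n:8]1C` holds a five-membered ring of one carbon and four nitrogens. The methyl group stays on N8 and the dimethylamide group stays on C1, so these two ring atoms each carry one substituent and are bonded to each other.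

The step drawn here, read from left to right, is a 1,3-dipolar cycloaddition of an organic azide to a cyano group.

The setting, unless another is named: electronic energy, B3LYP-D3(BJ)/def2-SVP, the gas phase, with a barrier measured from the complex of the two partners. For the bonds, bond orders are Wiberg bond orders in the IAO basis.

The atoms to watch along the path are N8 with C1, and N3 with N5. Once 25% of the stretch of the path in which the bonds change lies behind, the electronic energy at B3LYP-D3(BJ)/def2-SVP in the gas phase has come to 18.9 kcal/mol above the complex of the two partners; N8-C1 measures 2.13 Å (bond order 0.20), N3-N5 measures 2.39 Å (0.12).

Where on the path does the transition state lie? The transition state lies at 44% of the stretch of the path in which the bonds change.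

How high does it stand? The climb comes out as a 22.6 kcal/mol barrier at B3LYP-D3(BJ)/def2-SVP in the gas phase, in electronic energy, above the complex of the two partners, beside a 26.7 kcal/mol barrier at ωB97M-V/def2-TZVP//B3LYP-D3(BJ)/def2-SVP in the gas phase, in electronic energy, above the complex of the two partners.

How far have the two forming bonds come at that point? Early or late is judged here by the bond orders: on average the two forming bonds have come 28% of their way at the transition state (early under 40%, late over 60%), which makes it early; the place on the way, in per cent of the stretch, is a second measure.

Along the path the bonds change in one stage.

Now look again at N8-C1 and N3-N5, the two links of the new ring that the reactants lack. Once 75% of the stretch of the path in which the bonds change lies behind, the electronic energy at B3LYP-D3(BJ)/def2-SVP in the gas phase has come to 4.3 kcal/mol above the complex of the two partners; N8-C1 measures 1.52 Å (bond order 0.97), N3-N5 measures 1.82 Å (0.82).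

From the point at 75% of that stretch the energy has 35.1 kcal/mol yet to fall to the minimum at the product end of the path.

The step as drawn has a reaction energy of -30.8 kcal/mol at B3LYP-D3(BJ)/def2-SVP in the gas phase, in electronic energy, between the minima at the two ends of the path.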